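Two methyl groups and a trifluoromethoxy group sit on the reacting carbons in this drawing: `C[C:1]1=[N+:4]([O-:3])CCC1.C/[CH:2]=[CH:9]\OC(F)(F)F>>C[C@:1]12CCC[N:4]1[O:3][C@@H:9](OC(F)(F)F)[C@H:2]2C`. In the five-membered ring of `C[C:1]1=[N+:4]([O-:3])CCC1`, C1 carries a methyl group and a double bond to N4, and N4 carries O3, which is drawn with the negative charge against the positive charge on N4. In `C/[CH:2]=[CH:9]\OC(F)(F)F`, C2 carries a methyl group and a hydrogen, and C9 carries a hydrogen and the oxygen of the trifluoromethoxy group.

The step drawn here, read from left to right, is a 1,3-dipolar cycloaddition of a nitrone to an alkene.

Two bonds form, C1-C2 and O3-C9. C1-N4 drops to a single bond, and C2-C9 drops to a single bond. The product is a bicycle: the old ring keeps C1 and N4, and a new five-membered ring of C1, C2, C9, O3 and N4 shares the C1-N4 bond with it. C1 ends up with four non-hydrogen neighbours: the methyl carbon, a ring carbon, N4 and C2.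

For anyone planning this step, two questions are open. How high is the barrier at the level of the geometries, and how far does that figure differ at other levels?

The saddle point and the minima on both sides were optimised at B3LYP-D3(BJ)/def2-SVP in the gas phase. At the saddle point the reacting atoms form a ring of five atoms, and its shape is endo. Each other level here is a single point on those geometries.

What follows is electronic energy at B3LYP-D3(BJ)/def2-SVP in the gas phase, with each barrier counted from the separated molecules, wherever nothing else is named. The calculation gives a barrier of 10.4 kcal/mol at B3LYP-D3(BJ)/def2-SVP in the gas phase, in electronic energy, above the separated molecules. For the step as a whole it gives a -31.1 kcal/mol reaction energy at B3LYP-D3(BJ)/def2-SVP in the gas phase, in electronic energy, between the separate, relaxed molecules of the two sides.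

Two of the single-point levels share their functional and differ in basis set. The first of this pair returns a barrier of 11.0 kcal/mol at M06-2X/6-31G(d)//B3LYP-D3(BJ)/def2-SVP in the gas phase, in electronic energy, above the separated molecules. Its figure for the whole step is a -42.0 kcal/mol reaction energy at M06-2X/6-31G(d)//B3LYP-D3(BJ)/def2-SVP in the gas phase, in electronic energy, between the separate, relaxed molecules of the two sides. Now the shift: from B3LYP-D3(BJ)/def2-SVP to M06-2X/6-31G(d)//B3LYP-D3(BJ)/def2-SVP the barrier, counted from the separated molecules, moves by 0.6 kcal/mol: the two values count as about the same; both barriers are in electronic energy in the gas phase.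

And with the second basis set? This level returns a barrier of 17.5 kcal/mol at M06-2X/def2-TZVP//B3LYP-D3(BJ)/def2-SVP in the gas phase, in electronic energy, above the separated molecules. The whole step comes to a -32.9 kcal/mol reaction energy at M06-2X/def2-TZVP//B3LYP-D3(BJ)/def2-SVP in the gas phase, in electronic energy, between the separate, relaxed molecules of the two sides. Here the shift is plain as well: from B3LYP-D3(BJ)/def2-SVP to M06-2X/def2-TZVP//B3LYP-D3(BJ)/def2-SVP the barrier, counted from the separated molecules, rises by 7.1 kcal/mol; both barriers are in electronic energy in the gas phase.

Two levels remain. The first of them returns a barrier of 16.0 kcal/mol at ωB97M-V/def2-TZVP//B3LYP-D3(BJ)/def2-SVP in the gas phase, in electronic energy, above the separated molecules, and for the whole step a -35.8 kcal/mol reaction energy at ωB97M-V/def2-TZVP//B3LYP-D3(BJ)/def2-SVP in the gas phase, in electronic energy, between the separate, relaxed molecules of the two sides. Against the geometry's own level, from B3LYP-D3(BJ)/def2-SVP to ωB97M-V/def2-TZVP//B3LYP-D3(BJ)/def2-SVP the barrier, counted from the separated molecules, rises by 5.6 kcal/mol; both barriers are in electronic energy in the gas phase.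

The last level returns a barrier of 19.2 kcal/mol at ωB97X-D/def2-TZVP//B3LYP-D3(BJ)/def2-SVP in the gas phase, in electronic energy, above the separated molecules. Its figure for the whole step is a -30.4 kcal/mol reaction energy at ωB97X-D/def2-TZVP//B3LYP-D3(BJ)/def2-SVP in the gas phase, in electronic energy, between the separate, relaxed molecules of the two sides. That leaves the final shift: from B3LYP-D3(BJ)/def2-SVP to ωB97X-D/def2-TZVP//B3LYP-D3(BJ)/def2-SVP the barrier, counted from the separated molecules, rises by 8.8 kcal/mol; both barriers are in electronic energy in the gas phase.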